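On the ketene `O=[C:5]=[CH:3]Br`, C3 carries the bromine and one hydrogen, and C5 next to it carries the ketene oxygen by a double bond. On the aldehyde `FC[CH:7]=[O:8]`, C7 carries one hydrogen and the fluoromethyl group, and O8 is double-bonded to C7 with nothing else on it. That puts the bromine and the fluoromethyl group on the two carbons that have to meet, C3 and C7.

The overall change is `O=[C:5]=[CH:3]Br.FC[CH:7]=[O:8]>>O=[C:5]1[C@H:3](Br)[C@@H:7](CF)[O:8]1`. C3-C7 forms, C5-O8 forms, C3-C5 drops to a single bond and C7-O8 drops to a single bond. Read around the new ring: C5, C3, C7, O8, and back to C5. C5 keeps its oxygen as the lactone carbonyl, and O8 becomes the ring oxygen. Each product is a four-membered lactone with the bromine and the fluoromethyl group on neighbouring ring carbons.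

Both paths make the same bonds; the fork lies in how the two groups end up across that ring. The trans lactone path gives `O=C1O[C@H](CF)[C@H]1Br`, and the cis lactone path gives `O=C1O[C@@H](CF)[C@H]1Br`.

The forecaster pictured a crossed approach of the two molecules with the ketene roughly perpendicular to the aldehyde. It reasoned that this approach would lead toward the cis ring. The forecaster thought that the trans ring would need the bromine swung over the incoming aldehyde fragment late in the closure, and that this twist would cost energy at the transition state. The forecaster judged that the fluoromethyl group would be small enough for the cis arrangement to carry only a small penalty. The forecaster expected that the cis lactone path would have the lower barrier.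

A word on the energies: barriers are counted from the separated molecules; unless something else is named they are given in electronic energy, in the gas phase, at ωB97M-V/def2-TZVP//B3LYP-D3(BJ)/def2-SVP. The blind forecast that the cis lactone path would have the lower barrier does not hold: the barrier in electronic energy above the separated molecules at ωB97M-V/def2-TZVP//B3LYP-D3(BJ)/def2-SVP in the gas phase on the trans lactone path, 19.6 kcal/mol, and that on the cis lactone path, 19.4 kcal/mol, are about the same.

As a gap, the barrier in electronic energy above the separated molecules at ωB97M-V/def2-TZVP//B3LYP-D3(BJ)/def2-SVP in the gas phase of the cis lactone path and that of the trans lactone path lie 0.2 kcal/mol apart, which counts as about the same. The cis lactone path and the trans lactone path lie too close to name a winner.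

Next question: what do the two transition states look like? Bookkeeping for that: bond orders are Wiberg bond orders in the IAO basis and charges are IAO charges, at B3LYP-D3(BJ)/def2-SVP. The transition state is early in both paths.

Start with the new carbon-carbon contact. C3-C7 at the transition state of the cis lactone path, 2.21 Å, is shorter than that bond at the transition state of the trans lactone path, 2.33 Å. Then the contact between the central ketene carbon and the aldehyde oxygen: C5-O8 at the transition state of the cis lactone path, 1.90 Å, is longer than that bond at the transition state of the trans lactone path, 1.78 Å. Taking the cis lactone path alone, at the transition state of the cis lactone path, C3-C7 and C5-O8 are about equally far along.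

Now the atoms at the ends of those contacts. On the aldehyde oxygen, the charge on O8 at the transition state of the cis lactone path, -0.43 e, is more negative than that at the transition state of the trans lactone path, -0.37 e. The other charge to note is a charge of -0.39 e on C3 at the transition state of the trans lactone path, beside a charge of -0.37 e on C3 at the transition state of the cis lactone path. For the two remaining reacting atoms, the two paths are about the same in the charge on C5 and the charge on C7, all at the transition state.

Finally the products. The reaction energy in electronic energy between the separate, relaxed molecules of the two sides at ωB97M-V/def2-TZVP//B3LYP-D3(BJ)/def2-SVP in the gas phase on the cis lactone path, -37.0 kcal/mol, is higher than that on the trans lactone path, -38.4 kcal/mol.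

And for the same two transition states, the barrier in electronic energy above the separated molecules at B3LYP-D3(BJ)/def2-SVP in the gas phase on the trans lactone path, 15.1 kcal/mol, and that on the cis lactone path, 15.4 kcal/mol, are about the same.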